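In `COC(=O)C1(C)CC[C:3](=[O+:5][O-:6])[CH2:7]C1>>COC(=O)[C@@]1(C)CC[C:3]([O:5][OH:6])=[CH:7]C1`, the bond H7-O6 has to form and the bond H7-C7 has to break. As drawn, from left to right, this step is a 1,4-shift of a hydrogen from the syn alkyl group of a carbonyl oxide to its end oxygen. The ring of the reactant has six members. C3 belongs to this ring and is doubly bonded to O5, which carries a formal positive charge; O5 is singly bonded to O6, which carries a formal negative charge. C7 is the ring carbon next to C3, and it bears two hydrogens, one of them H7. A methyl group and the ester group share the ring carbon across from C3, so neither group stands on a reacting atom or next to one. Moving H7 from C7 to O6 leaves C7 with one hydrogen. In the product, C7-C3 rises to a double bond, C3-O5 drops to a single bond, and no formal charge remains.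

What lengths do the two bonds to H7 take on the way? The end points supply the reference values, H7-C7 at 1.10 Å at the reactant end of the path and H7-O6 at 0.97 Å at the product end of the path. The saddle point has a single imaginary frequency of 1550i cm-1 and lengths of 1.37 Å for H7-O6 and 1.34 Å for H7-C7 at the transition state. Which bond carries the motion in that mode? Of the stretching of the two forming and breaking bonds in the imaginary mode, H7-O6 makes up 61%.

A measure of bonding comes next: the bond orders are of Wiberg's kind, in the IAO basis and the charges are IAO charges, at B3LYP-D3(BJ)/def2-SVP. How far has each bond to H7 come at the saddle point? The structure there has H7-C7 with a bond order of 0.50 at the transition state and H7-O6 with a bond order of 0.37. In terms of progress, H7-C7 stands at 45% of its change in bond order, and H7-O6 stands at 41% of its change in bond order. Which of the two has come further? At the transition state, H7-C7 and H7-O6 are about equally far along, and the calculation reports a synchronicity of 0.96 at the transition state. Where do the two bonds at C3 stand at that point? The same structure has C7-C3 with a bond order of 1.30 at the transition state and C3-O5 with a bond order of 1.33. What charge does the migrating hydrogen carry? The calculation assigns H7 with a charge of 0.18 e at the reactant end of the path and H7 with a charge of 0.24 e at the transition state. And the oxygen that receives it? Here the values are O6 with a charge of -0.47 e at the reactant end of the path and O6 with a charge of -0.40 e at the transition state. Where between reactant and product does the saddle point lie? The transition state is central, and along the path the bonds change in one stage.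

How high is the climb to this point, and where does the step end? Unless the sentence names something else, read every energy as electronic energy with zero-point energy at ωB97M-V/def2-TZVP on geometries from B3LYP-D3(BJ)/def2-SVP in the gas phase and every barrier as measured from the minimum at the reactant end of the path. The calculation gives a barrier that comes to 12.3 kcal/mol above the minimum at the reactant end of the path, in electronic energy with zero-point energy at ωB97M-V/def2-TZVP//B3LYP-D3(BJ)/def2-SVP in the gas phase. The step ends with a -20.4 kcal/mol reaction energy between the minima at the two ends of the path, in electronic energy with zero-point energy at ωB97M-V/def2-TZVP//B3LYP-D3(BJ)/def2-SVP in the gas phase.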